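`C[S@:4](=[O:6])[C:2](C)(C)[CH3:3]`

Which of the bonds H3-O6, H3-C3 and C2-S4 have to be made, and which broken? You can read that off the reaction as drawn: `C[S@:4](=[O:6])[C:2](C)(C)[CH3:3]>>C[S:4][OH:6].C[C:2](C)=[CH2:3]`. As drawn, from left to right, this step is a sulfoxide syn elimination.

Start on the left. What is the reactant? It is a sulfoxide: S4 carries a methyl group, the double-bonded oxygen O6 and the carbon C2. C2 in turn carries three carbons: two methyl groups and C3, a methyl carbon that bears H3. And on the right? You have two molecules there. One is methanesulfenic acid, a chain of methyl group, S4, O6 and H3. The other is isobutene, in which C2 bears two methyl groups and C3 is a methylene end. What is new? H3-O6 forms, and C3-C2 rises to a double bond. What is gone? H3-C3 breaks, and C2-S4 breaks. H3 passes from C3 to O6. The sulfur-oxygen bond, drawn double on the left, is drawn single on the right.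

Each reaction energy is taken between the separate, relaxed molecules of the two sides; the energies are electronic, in the gas phase; one set of geometries, optimised at B3LYP-D3(BJ)/def2-SVP, serves both levels. This step's reaction energy is 12.3 kcal/mol at B3LYP-D3(BJ)/def2-SVP and 17.6 kcal/mol at B3LYP-D3(BJ)/def2-TZVP, a shift of +5.3 kcal/mol. For this class (87 counted steps), the median shift is +5.3 kcal/mol, with eight of ten between +2.9 kcal/mol and +6.2 kcal/mol; this step is among those counted and lies inside that span. For a further step of this class, the reaction energy at B3LYP-D3(BJ)/def2-TZVP is estimated as the one at B3LYP-D3(BJ)/def2-SVP plus 5.3 kcal/mol, usually to within 2.4 kcal/mol (how far the span above reaches from its median); it is the shift's spread that the margin measures: how near either level comes to the true value is another matter. On this step 12.3 kcal/mol plus 5.3 kcal/mol gives 17.6 kcal/mol, which is the value computed at B3LYP-D3(BJ)/def2-TZVP to the tenth.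

How often such an estimate holds was counted on some computed cases of the class; for further cases it may hold less often.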